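The forecaster reasoned that three sigma bonds breaking within one ring of atoms should demand a strongly reorganised transition state. The forecaster thought that nothing in the molecule would steady a charge. In the forecaster's view the ether oxygen would give few electrons, and the unprotonated imine carbon was thought to be a reluctant taker of hydrogen. The methyl group on the imine carbon was expected to help only through polarisation. The forecaster concluded that the barrier should be that of a thermally demanding cleavage of an ether lacking any activation. For the geometry, the forecaster argued that the hydrogen transfer would be the part that resists, so the bond from the methyl carbon to the hydrogen was expected to be stretched yet still to hold the hydrogen on its own side. The forecaster judged that the breaking carbon-oxygen bond would be the weakest of the breaking bonds, and it reasoned that this bond should be undone to a greater degree than the hydrogen transfer. The forecaster held that three closed-shell products and an uneven set of bond changes would together give a central transition state.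

The structures themselves can be read as follows. The reactant `[H]/N=[C:4](/C)[CH2:8][CH2:5][O:6][CH3:9]` carries an imine carbon C4, a chain of two methylene groups C8 and C5, the ether oxygen O6 and the methyl carbon C9 with its hydrogen H9. The products are ethene `[CH2:5]=[CH2:8]`, formaldehyde `[CH2:9]=[O:6]` and the imine `[H]/N=[CH:4]/C`. Between reactant and products C9-H9 breaks, C5-O6 breaks and C8-C4 breaks, while C4-H9 forms. C9-O6 rises to a double bond and C8-C5 rises to a double bond. The reacting atoms H9, C9, O6, C5, C8 and C4 make up a ring of six atoms at the saddle point.

For the geometry of that ring the calculation gives lengths of 1.32 Å for C4-H9 and 1.32 Å for C9-H9 and 1.98 Å for C5-O6 and 2.08 Å for C8-C4 at the transition state. On the two bonds to the hydrogen: C4-H9 at the transition state, 1.32 Å, and C9-H9, 1.32 Å, are about the same. A word on definitions is needed at this point: charges are IAO charges and bond orders are Wiberg bond orders in the IAO basis, at B3LYP-D3(BJ)/def2-SVP on the data set's geometries. The calculation places C4-H9 with a bond order of 0.46 at the transition state beside C9-H9 with a bond order of 0.46. For the two heavy-atom bonds, the bond order of C5-O6 at the transition state, 0.41, and that of C8-C4, 0.41, are about the same. The two bonds that become double appear as C9-O6 with a bond order of 1.36 at the transition state and C8-C5 with a bond order of 1.45. On how much of the whole change is made: the four forming and breaking bonds have made 54% of their change in bond order on average. The calculation also gives a synchronicity of 0.95 at the transition state. The charges in the ring include -0.43 e on O6 at the transition state, -0.34 e on C8 and 0.17 e on C4.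

The question of height comes next, and it needs a convention: unless something else is named, an energy here is an electronic energy at B3LYP-D3/TZVP in the gas phase, and a barrier is counted from the reactant as the data set optimised it on its own. The energies are the RGD1 data set's own, at B3LYP-D3/TZVP; the set assigned the saddle point to this reaction with a trained classifier and reports no path followed from it at a DFT level; bond orders and charges are ours, at B3LYP-D3(BJ)/def2-SVP on the data set's geometries. For the fragmentation the calculation gives a barrier of 85.1 kcal/mol in electronic energy at B3LYP-D3/TZVP in the gas phase (above the reactant as the data set optimised it on its own). For the balance of the two sides it gives a reaction energy of 35.6 kcal/mol in electronic energy at B3LYP-D3/TZVP in the gas phase (between the molecules of the two sides, each as the data set optimised it on its own). The back reaction, in which the three molecules join, has a reverse barrier of 49.5 kcal/mol in electronic energy at B3LYP-D3/TZVP in the gas phase (above the separate products, each as the data set optimised it on its own).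

The guesses can now be taken one by one. On the height: the blind forecast of 57.0 kcal/mol for the barrier in electronic energy at B3LYP-D3/TZVP in the gas phase (above the reactant as the data set optimised it on its own) came out 28.1 kcal/mol too low. On the bond from the methyl carbon to the hydrogen: the blind forecast of 1.35 Å for C9-H9 at the transition state came out 0.03 Å too long, which counts as a hit. On the carbon-oxygen bond of the chain: the forecast of 2.05 Å for C5-O6 came out 0.07 Å too long, which counts as a hit. On the look of the saddle point: the blind forecast that the transition state would be central holds: the saddle point is central.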